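What could the forecaster see, and what not? The forecaster saw the structures, the bonds that change, the level and the medium, and it saw no number of the calculation. The reactant is `[CH2:7]=[CH:6]/[CH:4]=[CH:8]/CCC[C:9](=[CH2:2])C=O`: a chain with a diene running over C8, C4, C6 and C7, a three-carbon tether from C8 to C9, and a double bond C2-C9 with the aldehyde group on C9. The product, `O=C[C@:9]12[CH2:2][CH2:7][CH:6]=[CH:4][C@H:8]1CCC2`, is a fused bicycle of a five-membered and a six-membered ring, with the aldehyde group on a quaternary ring-fusion carbon. Two bonds form: C7-C2 and C8-C9. C6-C4 rises to a double bond. C7-C6 drops to a single bond, C4-C8 drops to a single bond, and C2-C9 drops to a single bond. The transition state in question is the cis one, with the aldehyde carbonyl group s-cis to the C2-C9 double bond.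

What has to be known? How long are the two forming bonds at the saddle point, how far along the path does that point stand, and how high is it?

The forecaster reasoned that the aldehyde group would polarise C2-C9 and that C2 would engage most strongly with C7. It expected C7-C2 to be the more advanced bond. The forecaster argued that C8-C9 would lag, since it would join two more substituted carbons under the restraint of a short tether. The forecaster concluded that one advanced bond and one long bond would put the transition state centrally on the path. For the height, the forecaster expected the barrier of an ordinary thermal intramolecular cycloaddition with an activated partner. The forecaster assumed that the tether would give an advantage and that the constrained geometry would take part of it back.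

Is there a saddle point to measure at all? The optimised structure has a single imaginary frequency of 410i cm-1. Its first distance of interest is C7-C2 at 2.08 Å at the transition state. The forecast of 2.12 Å for C7-C2 is 0.04 Å longer than the calculated value and counts as a hit. And the other forming bond? The same structure has C8-C9 at 2.52 Å. The forecast of 2.55 Å for C8-C9 is 0.03 Å longer than the calculated value and counts as a hit. For scale, the path ends with C7-C2 at 1.53 Å at the product end of the path and C8-C9 at 1.56 Å.

Distances alone leave the position on the path open, and bond orders are needed as well. The charges are IAO charges and the bond orders are of Wiberg's kind, in the IAO basis, at B3LYP-D3(BJ)/def2-SVP. How far, then, have the bonds come? The saddle point carries C7-C2 with a bond order of 0.46 at the transition state and C8-C9 with a bond order of 0.20. Along the diene stand C6-C4 with a bond order of 1.35, C7-C6 with a bond order of 1.45 and C4-C8 with a bond order of 1.56, and the remaining changing bond is C2-C9 with a bond order of 1.42. Measured against the whole change, C7-C2 has made 45% of its change in bond order, and C8-C9 has made 21% of its change in bond order. On average the two forming bonds stand at 33% of their change in bond order, and the structure has a synchronicity of 0.64 at the transition state. Of the stretching of the two forming bonds in the imaginary mode, C7-C2 makes up 79%. Along the path the bonds change in one stage. As to the place of the saddle point on the path, the blind forecast that the transition state would be central does not hold: the transition state is early.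

What remains is the height of the climb, and that needs a convention first. Here the level is PBE0-D3(BJ)/def2-SVP//B3LYP-D3(BJ)/def2-SVP in the gas phase and the energies are given in free energy (low modes after Grimme, 1 atm), unless something else is named; a barrier is counted from the reactant at its lowest located minimum. The step as a whole comes with a reaction energy of -35.9 kcal/mol in free energy (low modes after Grimme, 1 atm) between the separate, relaxed molecules of the two sides at PBE0-D3(BJ)/def2-SVP//B3LYP-D3(BJ)/def2-SVP in the gas phase. How high is the saddle point between the two ends? The barrier in free energy (low modes after Grimme, 1 atm) above the reactant at its lowest located minimum in the gas phase, always with the saddle point and the minima on both sides as optimised at B3LYP-D3(BJ)/def2-SVP, comes to 22.5 kcal/mol at B3LYP-D3(BJ)/def2-SVP, 25.6 kcal/mol at B3LYP-D3(BJ)/def2-TZVP, 24.9 kcal/mol at M06-2X/6-31G(d), 29.4 kcal/mol at ωB97X-D/def2-TZVP and 20.3 kcal/mol at PBE0-D3(BJ)/def2-SVP. The blind forecast of 27.0 kcal/mol for the barrier in free energy (low modes after Grimme, 1 atm) above the reactant at its lowest located minimum at PBE0-D3(BJ)/def2-SVP//B3LYP-D3(BJ)/def2-SVP in the gas phase lies 6.7 kcal/mol over the calculated value. On the same geometries the more reliable ωB97M-V/def2-TZVP gives this step a reaction energy of -29.1 kcal/mol in free energy.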